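Student: How far does the barrier of this step differ from one level of theory to the next?

Tutor: Start with the drawing: `N#CC[S@:2](=[O:7])[S:4][CH:5]1CCCC1>>N#CC[S:2][OH:7].C1CC[C:5](=[S:4])C1`. S2 carries O7, the cyanomethyl group and S4. S4 is bonded to C5, and C5 is a carbon of a cyclopentane ring that also bears H5. So the hydrogen stands on the carbon next to S4, and the oxygen stands on the sulfur next to S4.

As drawn, from left to right, this step is a syn elimination of a thiosulfinate over five centres, giving a thiocarbonyl compound and a sulfenic acid.

Reading across the arrow, the H5-O7 bond forms, the H5-C5 bond breaks and the S4-S2 bond breaks. C5-S4 rises to a double bond, and S2-O7 drops to a single bond. At the saddle point the reacting atoms form a ring of five atoms.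

The saddle point and the minima on both sides were optimised at B3LYP-D3(BJ)/def2-SVP in the gas phase. Every other level here is a single point on those same geometries. That leaves two open questions. How high is the barrier at each level, and what is the shift against the level of the geometry? What does each level give for the reaction energy?

Unless something else is named, an energy here is an electronic energy at B3LYP-D3(BJ)/def2-SVP in the gas phase and a barrier is counted from the reactant at its lowest located minimum. On that footing the step has a barrier of 16.1 kcal/mol at B3LYP-D3(BJ)/def2-SVP in the gas phase, in electronic energy, above the reactant at its lowest located minimum. Beside it stands an 8.2 kcal/mol reaction energy at B3LYP-D3(BJ)/def2-SVP in the gas phase, in electronic energy, between the separate, relaxed molecules of the two sides.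

Now take the single points one at a time. The saddle point lies at a barrier of 20.1 kcal/mol at B3LYP/6-31G(d)//B3LYP-D3(BJ)/def2-SVP in the gas phase, in electronic energy, above the reactant at its lowest located minimum. For the step as a whole this level yields a 1.8 kcal/mol reaction energy at B3LYP/6-31G(d)//B3LYP-D3(BJ)/def2-SVP in the gas phase, in electronic energy, between the separate, relaxed molecules of the two sides. From B3LYP-D3(BJ)/def2-SVP to B3LYP/6-31G(d)//B3LYP-D3(BJ)/def2-SVP the barrier, counted from the reactant at its lowest located minimum, rises by 4.0 kcal/mol; both barriers are in electronic energy in the gas phase.

Then comes the next single point. Here the step has a barrier of 16.6 kcal/mol at PBE0-D3(BJ)/def2-SVP//B3LYP-D3(BJ)/def2-SVP in the gas phase, in electronic energy, above the reactant at its lowest located minimum. Its two sides are separated by a 10.1 kcal/mol reaction energy at PBE0-D3(BJ)/def2-SVP//B3LYP-D3(BJ)/def2-SVP in the gas phase, in electronic energy, between the separate, relaxed molecules of the two sides. As for the shift, from B3LYP-D3(BJ)/def2-SVP to PBE0-D3(BJ)/def2-SVP//B3LYP-D3(BJ)/def2-SVP the barrier, counted from the reactant at its lowest located minimum, moves by 0.5 kcal/mol: the two values count as about the same; both barriers are in electronic energy in the gas phase.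

Two single points remain. The same structures now give a barrier of 22.2 kcal/mol at ωB97X-D/6-311+G(d,p)//B3LYP-D3(BJ)/def2-SVP in the gas phase, in electronic energy, above the reactant at its lowest located minimum. The step itself comes with a 2.2 kcal/mol reaction energy at ωB97X-D/6-311+G(d,p)//B3LYP-D3(BJ)/def2-SVP in the gas phase, in electronic energy, between the separate, relaxed molecules of the two sides. From B3LYP-D3(BJ)/def2-SVP to ωB97X-D/6-311+G(d,p)//B3LYP-D3(BJ)/def2-SVP the barrier, counted from the reactant at its lowest located minimum, rises by 6.1 kcal/mol; both barriers are in electronic energy in the gas phase.

That brings us to the last one. On these geometries the calculation arrives at a barrier of 28.5 kcal/mol at ωB97M-V/def2-TZVP//B3LYP-D3(BJ)/def2-SVP in the gas phase, in electronic energy, above the reactant at its lowest located minimum. Alongside it stands a 12.2 kcal/mol reaction energy at ωB97M-V/def2-TZVP//B3LYP-D3(BJ)/def2-SVP in the gas phase, in electronic energy, between the separate, relaxed molecules of the two sides. From B3LYP-D3(BJ)/def2-SVP to ωB97M-V/def2-TZVP//B3LYP-D3(BJ)/def2-SVP the barrier, counted from the reactant at its lowest located minimum, rises by 12.4 kcal/mol; both barriers are in electronic energy in the gas phase.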